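Look at this step on the board with me: `N#CC[N:3]=[N+:9]=[N-:5].COC(=O)c1ccc([C:2]#[CH:1])cc1>>COC(=O)c1ccc(-[c:2]2[n:5][n:9][n:3](CC#N)[cH:1]2)cc1`.

Which bonds have to be made, and which broken? N3-C1 forms and N5-C2 forms, and the drawing breaks no bond outright: every atom of the two starting molecules keeps its old neighbours. Read the labels with care. N3 is the azide nitrogen that carries the methylene with the cyano group, and N5 is the terminal nitrogen at the other end of the azide. C1 is the alkyne carbon with the hydrogen on it, and C2 is the alkyne carbon on the benzene ring that also carries the ester group. The product holds a five-membered ring of three nitrogens and two carbons. As drawn, from left to right, this step is a 1,3-dipolar cycloaddition of an azide to an alkyne.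

Now you want an energy for this step. The saddle point and the minima on both sides were optimised at B3LYP-D3(BJ)/def2-SVP. Two further levels, ωB97X-D/def2-SVP and ωB97X-D/6-311+G(d,p), are single points on those same geometries. What does changing the level do to the barrier of this one saddle point? And what is the barrier at each level? The level is B3LYP-D3(BJ)/def2-SVP in the gas phase, the energies are given in electronic energy and a barrier is counted from the separated molecules, unless something else is named.

Start with the level that shares its basis set with the geometry's own level. From B3LYP-D3(BJ)/def2-SVP to ωB97X-D/def2-SVP//B3LYP-D3(BJ)/def2-SVP the barrier, counted from the separated molecules, rises by 3.9 kcal/mol; both barriers are in electronic energy in the gas phase. Then take the remaining level, with its other basis set. From B3LYP-D3(BJ)/def2-SVP to ωB97X-D/6-311+G(d,p)//B3LYP-D3(BJ)/def2-SVP the barrier, counted from the separated molecules, rises by 5.4 kcal/mol; both barriers are in electronic energy in the gas phase.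

With those shifts on the board, what are the barriers themselves? For the geometry's own level, the calculation has a barrier that comes to 14.3 kcal/mol above the separated molecules, in electronic energy at B3LYP-D3(BJ)/def2-SVP in the gas phase. Next stands a barrier that comes to 18.2 kcal/mol above the separated molecules, in electronic energy at ωB97X-D/def2-SVP//B3LYP-D3(BJ)/def2-SVP in the gas phase. Then you have a barrier that comes to 19.7 kcal/mol above the separated molecules, in electronic energy at ωB97X-D/6-311+G(d,p)//B3LYP-D3(BJ)/def2-SVP in the gas phase.

Now the two ends of the path. What lies between the starting molecules and the product, in the same order of levels? The calculation arrives at a -74.9 kcal/mol reaction energy between the separate, relaxed molecules of the two sides, in electronic energy at B3LYP-D3(BJ)/def2-SVP in the gas phase. Next stands a -81.6 kcal/mol reaction energy between the separate, relaxed molecules of the two sides, in electronic energy at ωB97X-D/def2-SVP//B3LYP-D3(BJ)/def2-SVP in the gas phase. Then you have a -75.2 kcal/mol reaction energy between the separate, relaxed molecules of the two sides, in electronic energy at ωB97X-D/6-311+G(d,p)//B3LYP-D3(BJ)/def2-SVP in the gas phase.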